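The reaction `[CH2:9]=[CH:3][CH:5]=[O:4].C[C:6]1=[CH:1]C1>>C[C@@:6]12C[C@@H:1]1[O:4][CH:5]=[CH:3][CH2:9]2` carries a methyl group on C6 and a hydrogen on C1, the two carbons of a double bond inside a three-membered ring whose third member is a methylene carbon. In the other molecule, propenal, C9 is a terminal methylene carbon joined by a double bond to C3, and C5, which bears a hydrogen, holds the aldehyde oxygen O4. The step drawn here, read from left to right, is a hetero-Diels-Alder reaction of a heterodiene with an alkene. On the product side, C9-C6 and O4-C1 are new bonds. C9-C3 drops to a single bond, C5-O4 drops to a single bond, and C6-C1 drops to a single bond, while C3-C5 rises to a double bond. The product is bicyclic: a six-membered ring of C6, C1, O4, C5, C3 and C9 shares C6-C1 with the three-membered ring. C6 has four carbon neighbours: the methyl carbon, the ring methylene carbon, C1 and C9. A reaction energy is the difference between the separate, relaxed molecules of the two sides; one set of geometries, optimised at B3LYP-D3(BJ)/def2-SVP, serves both levels; electronic energies in the gas phase are used throughout. At B3LYP/def2-SVP this step's reaction energy is -47.0 kcal/mol; at B3LYP-D3(BJ)/def2-SVP it is -53.6 kcal/mol; the shift is -6.6 kcal/mol. Over 174 counted steps of this class, shifts run from -8.8 kcal/mol to -5.6 kcal/mol in eight cases of ten, with a median of -6.8 kcal/mol; not among those counted, this step lies inside that span. With a further step of this class in hand, the estimate of the reaction energy at B3LYP-D3(BJ)/def2-SVP is the value at B3LYP/def2-SVP less 6.8 kcal/mol, usually to within 2.0 kcal/mol, that span's farthest reach from its median; such a margin covers the move from one level to the other and says nothing of the error left at the second. On this step: -47.0 kcal/mol less 6.8 kcal/mol gives -53.8 kcal/mol; the value computed at B3LYP-D3(BJ)/def2-SVP is -53.6 kcal/mol; the two values lie 0.2 kcal/mol apart, inside the margin.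

How often such an estimate holds was counted on some computed cases of the class; for further cases it may hold less often.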